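Which bonds change in this ring ketone with its two ester groups, and how high is the barrier?

Good question; let us begin with the drawing and read it slowly. The reactant `CCOC(=O)[C:4]1=[C:6](C(=O)OC)[CH2:5][C:9](=[O:7])[CH2:1]1` is a five-membered ring with one ketone group and one ring double bond. The carbonyl carbon C9 carries O7 and sits between two methylene carbons, C1 and C5. C1 is bonded to C4, which bears the ethyl ester group. C5 is bonded to C6, which bears the methyl ester group. C4 and C6 share the ring double bond. The whole step is drawn as `CCOC(=O)[C:4]1=[C:6](C(=O)OC)[CH2:5][C:9](=[O:7])[CH2:1]1>>CCOC(=O)[C:4]([C:6](C(=O)OC)=[CH2:5])=[CH2:1].[C-:9]#[O+:7]`. The step drawn here, read from left to right, is a cheletropic loss of carbon monoxide from a cyclic ketone to a diene. Reading the two sides against each other, C5-C9 and C1-C9 break, and C9 leaves with O7. C5-C6 rises to a double bond, C4-C1 rises to a double bond, C9-O7 rises to a triple bond, and C6-C4 drops to a single bond.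

Before any numbers, consider what a forecaster reasoned from the structures alone. The forecaster reasoned that the electrons would move around the ring in a cycle. It expected one transition state with no intermediate, so the path should run in one stage. The forecaster judged the substitution nearly symmetric. Each forming double bond should gain conjugation with an ester carbonyl in the same way. C1-C9 and C5-C9 should therefore lengthen together. The forecaster assumed an uphill electronic profile. The bonds to C9 would need to stretch before the pi system of the diene developed. The transition state should therefore sit around the middle of the path. The forecaster guessed a figure for the barrier as well.

Now let us follow the path from the reactant end. What follows is electronic energy at B3LYP-D3(BJ)/def2-SVP in the gas phase wherever nothing else is named, with each barrier counted from the minimum at the reactant end of the path. By bond order is meant the Wiberg bond order in the IAO basis, by charge the IAO charge. Keep your eye on C9 and its two bonds: 2% into the stretch of the path in which the bonds change, the electronic energy at B3LYP-D3(BJ)/def2-SVP in the gas phase stands at 17.4 kcal/mol above the minimum at the reactant end of the path; C5-C9 is 1.56 Å long (bond order 0.92), C1-C9 is 1.60 Å long (0.90).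

Do C5-C9 and C1-C9 change together or one after the other? C5-C9 reaches half of its change at 49% of the stretch of the path in which the bonds change, and C1-C9 reaches half of its change at 44% of that stretch. The blind forecast that the two bonds would change together along the path is left without a verdict here.

Next, the shape of the whole climb. The forecast that the path would run in one stage holds: the path runs in one stage.

Where does the transition state lie? The transition state lies at 53% of the stretch of the path in which the bonds change. The blind forecast that the transition state would be central holds: judged by how far the bond changes have come at the transition state, 60% on average (under 40% early, over 60% late), the transition state is central; the per cent of the stretch says where it lies on the way, which is another measure.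

How high is that barrier? The calculation finds a 55.6 kcal/mol barrier in electronic energy above the minimum at the reactant end of the path at ωB97M-V/def2-TZVP//B3LYP-D3(BJ)/def2-SVP in the gas phase. Beside it stands a 54.1 kcal/mol barrier in electronic energy above the minimum at the reactant end of the path at B3LYP-D3(BJ)/def2-SVP in the gas phase. The blind forecast of 45.0 kcal/mol for the barrier in electronic energy above the minimum at the reactant end of the path at B3LYP-D3(BJ)/def2-SVP in the gas phase lies 9.1 kcal/mol under the calculated value.

Return now to C9 and its two bonds: 53% into the stretch of the path in which the bonds change, the electronic energy at B3LYP-D3(BJ)/def2-SVP in the gas phase stands at 54.1 kcal/mol above the minimum at the reactant end of the path; C5-C9 is 2.09 Å long (bond order 0.42), C1-C9 is 2.19 Å long (0.36). The point at 53% of that stretch is not the path's end: its energy stands 26.3 kcal/mol above the minimum at the product end of the path. The calculation gives a reaction energy in electronic energy between the minima at the two ends of the path at B3LYP-D3(BJ)/def2-SVP in the gas phase that comes to 27.8 kcal/mol. On the same geometries the more reliable ωB97M-V/def2-TZVP gives this step a reaction energy of +22.8 kcal/mol.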